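Start with the groups that sit on and next to the reacting atoms, here in the reaction as drawn: `C[Si](C)(C)O[CH2:9][C:8][O:1]C>>C[Si](C)(C)O/[CH:9]=[CH:8]/[O:1]C`. As drawn, from left to right, this step is a 1,2-shift of hydrogen in a singlet carbene.

What do you see on the left? The reactant is a short open chain with no ring anywhere in it. At one end stands a methoxy group, and at the other end a trimethylsilyl group, bound through an oxygen. Which atom is the carbene centre? It is C8. As drawn, it has two neighbours, O1 of the methoxy group and C9, and it bears no hydrogen. And what about C9? It is a methylene carbon, and it carries H9, a second hydrogen with no label, and the oxygen of the trimethylsilyloxy group. You can see, then, that each of the two reacting carbons bears one oxygen, O1 on C8 and the silylated oxygen on C9.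

Now, which bonds change? Count them with me. One bond forms, H9-C8, and one breaks, H9-C9. Where does H9 go? It passes between two carbons that are already bonded to each other, and C9-C8 rises to a double bond in the same step.

What does the product look like? It is still an open chain, now with a carbon-carbon double bond at its centre. C8 bears the former H9 and the methoxy group, C9 bears its one remaining hydrogen and the trimethylsilyloxy group, and the two oxygen groups are drawn trans across the double bond.

Electronic energies in the gas phase, barriers from the reactant at its lowest located minimum; both levels on geometries from B3LYP-D3(BJ)/def2-SVP. This step's barrier reads 16.0 kcal/mol at B3LYP-D3(BJ)/def2-SVP and 17.8 kcal/mol at B3LYP-D3(BJ)/def2-TZVP, a move by +1.8 kcal/mol. That move has a median of +1.0 kcal/mol in its class (117 steps computed alike) and runs from +0.3 kcal/mol to +1.8 kcal/mol in eight of ten: this step lies at the upper edge of that span. Add the class's median to a barrier at B3LYP-D3(BJ)/def2-SVP: in eight of ten or more of these steps the sum lay within 0.8 kcal/mol of the barrier at B3LYP-D3(BJ)/def2-TZVP; on a next step of the class allow for as much. For this step the sum is 17.0 kcal/mol and the barrier at B3LYP-D3(BJ)/def2-TZVP 17.8 kcal/mol: 0.8 kcal/mol apart, within the allowance; without the median added the miss is 1.8 kcal/mol; this step is one of the 117 steps counted.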